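`CC1(C)C[C@H:2]2[CH:9]=[N:1][C@:7]1(C)[N:6]=[N:5]2>>CC1(C)C[CH:2]=[CH:9][N:1]=[C:7]1C.[N:5]#[N:6]`

`CS[C@@]1(C)C[C@H:2]2[CH:9]=[N:1][C@:7]1(C)[N:6]=[N:5]2>>CS[C@@]1(C)C[CH:2]=[CH:9][N:1]=[C:7]1C.[N:5]#[N:6]`

One class holds both reactions shown: taken from left to right as drawn, either one is a retro-Diels-Alder loss of dinitrogen from the bridged adduct of an azine and an alkene or allene.

Same in both reactions: one bridged bicycle on the left-hand side, two molecules on the right-hand side, a six-membered ring and dinitrogen. Reading the left: C2 and C7 are the bridgeheads, and three two-atom bridges join them. One bridge runs through N5 and N6, one through C9 and N1, and one through a methylene carbon and a quaternary carbon. Now the bonds, identical for both members. Gone on the right: C7-N6 and N5-C2 break, and that detaches N5 and N6 from the ring. N5-N6, drawn double on the left, is the triple bond of dinitrogen on the right. Inside the ring, C7-N1 rises to a double bond, C2-C9 rises to a double bond, and C9-N1 drops to a single bond. The one changed group is on the quaternary carbon: the methyl member has two methyl groups there, the methylthio member one methyl group and one methylthio group. On the left-hand side that carbon is bonded directly to bridgehead C7. On the right-hand side it is the ring carbon between C7 and the methylene. So on both sides the changed group stands next to C7, on an atom whose own ring bonds stay as drawn.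

The four reaction energies are computed at B3LYP-D3(BJ)/def2-SVP for the gas phase; neither kind of energy has structures of its own: structures and harmonic frequencies are those of B3LYP-D3(BJ)/def2-SVP; either member's reaction energy is a difference between the separate, relaxed molecules of the two sides: right-hand side less left-hand side; lower means more negative or less positive, and a lower member is named only where the two differ by more than 1.0 kcal/mol; the conditions behind a free energy are an ideal gas at 1 atm for each molecule, and 298.15 K; two product molecules have more free motion than the one reactant had, and only the free energy counts that gain of entropy.

For the reaction energy in electronic energy the calculation returns -31.9 kcal/mol for the methyl member and -34.6 kcal/mol for the methylthio member: a difference of 2.7 kcal/mol, and the methylthio member lies lower.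

The reaction energies in free energy are -47.1 kcal/mol (the methyl member) and -49.8 kcal/mol (the methylthio member); the difference comes to 2.7 kcal/mol, and the lower value belongs to the methylthio member.

The difference, the methylthio member's reaction energy less the methyl member's, is itself a reaction energy: that of a formal exchange, the methylthio member's reaction run forwards and the methyl member's run backwards.

The shifts from electronic energy to free energy are -15.2 kcal/mol (the methyl member) and -15.2 kcal/mol (the methylthio member): the difference stays at -2.7 kcal/mol, the same to the tenth.

Within the class (416 counted pairs from 385 reactions), the median sizes are 15.3 kcal/mol for the shift of a reaction energy and 0.2 kcal/mol for the change of a difference; in eight pairs out of ten the change stays at 0.4 kcal/mol or less; for the 191 pairs that can be ranked in electronic energy, the ranking in free energy is the same in 174, reversed in none and too close to call in 17; this pair is one of the pairs counted for the class.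

In the case of one more pair from this class, carry the difference in electronic energy over unchanged; eight times out of ten the difference in free energy lies within 0.4 kcal/mol of that; the lower member stays the lower in 174 of 191 pairs that can be ranked; single reaction energies are shifted at least twice as much, 15.3 kcal/mol against 0.2 kcal/mol in the median; whether the harmonic treatment is right in itself, these counts do not say.

The rule holds exactly here: the difference is the same to the tenth at both settings; in electronic energy as in free energy, the lower reaction energy belongs to the methylthio member.

How often such an estimate holds was counted on some computed cases of the class; for further cases it may hold less often.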